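Here is today's step, with every reacting atom labelled: `CO[C:2]([O:1][CH2:4][C:7](c1cccc(C#N)c1)=[CH2:8])=[S:3]>>CO[C:2](=[O:1])[S:3][CH2:8][C:7](c1cccc(C#N)c1)=[CH2:4]`.

The forecaster thought first of what this step trades. It reasoned that a carbon-sulfur double bond would be exchanged for a much stronger carbon-oxygen double bond. It also reasoned that a carbon-oxygen single bond would give way to a weaker carbon-sulfur single bond, and it concluded that the net result would be clearly downhill. What would you draw from that? The forecaster inferred that the saddle point should lie early and should look like the reactant. And what would that mean for the two bonds in question? O1-C4 should be stretched only moderately past its normal length, and S3-C8 should still be long. How high would the climb be? The forecaster judged that gentle heating should be enough for this step, and it inferred a figure for the barrier from that.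

Before any number comes in, walk along the labels with me. On the left, C2 carries the methoxy group, a double bond to S3 and a single bond to O1. O1 is bonded to the methylene carbon C4, and C4 is bonded to C7. C7 carries the cyanophenyl ring and a double bond to the terminal carbon C8. On the right, S3 is bonded to C8, and O1 is double-bonded to C2. Which bonds change, then? The new bond S3-C8 forms and O1-C4 breaks. C2-O1 rises to a double bond, and S3-C2 drops to a single bond. Along the carbon chain, C4-C7 rises to a double bond and C7-C8 drops to a single bond. The cyanophenyl ring stays on C7 on both sides, and the methoxy group stays on C2.

The step drawn here, read from left to right, is a concerted [3,3] rearrangement of an O-allylic thiono compound to the S-allylic thiolo compound.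

So what does the calculation locate? It has a chair saddle point with a single imaginary frequency of 398i cm-1. The path runs in one stage.

Take the bond that breaks. The reactant has O1-C4 at 1.45 Å at the reactant end of the path, and the optimised saddle point has O1-C4 at 1.91 Å at the transition state. The forecast of 2.05 Å for O1-C4 was 0.14 Å too long, which counts as a hit.

Now turn to the bond that forms. The product has S3-C8 at 1.84 Å at the product end of the path, and the saddle point has S3-C8 at 2.58 Å at the transition state. The forecast of 2.55 Å for S3-C8 was 0.03 Å too short, which counts as a hit.

Lengths alone leave one question open: how far have these two bonds come? To answer it you need bond orders, and bond orders are Wiberg bond orders in the IAO basis and charges are IAO charges, at B3LYP-D3(BJ)/def2-SVP. The saddle point carries an S3-C8 bond order of 0.30 at the transition state and an O1-C4 bond order of 0.42. S3-C8 has covered 31% of the way to its product bond order, and O1-C4 has covered 53% of the way to its product bond order. On average the two forming and breaking bonds stand at 42% of their change in bond order. The blind forecast that the transition state would be early does not hold: the saddle point is central.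

What about the rest of the ring? Around the carbonyl carbon, the saddle point has a C2-O1 bond order of 1.40 at the transition state and an S3-C2 bond order of 1.34. Along the carbon chain it has a C4-C7 bond order of 1.32 and a C7-C8 bond order of 1.52.

And which motion carries the imaginary mode? Of the stretching of the two forming and breaking bonds in the imaginary mode, O1-C4 makes up 76%.

Next, the charges, and here you should always set an atom beside itself. For the oxygen, the calculation has O1 with a charge of -0.31 e at the reactant end of the path and O1 with a charge of -0.41 e at the transition state. For the sulfur, it has S3 with a charge of -0.21 e at the reactant end of the path and S3 with a charge of -0.20 e at the transition state.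

That leaves the energy. Barriers are counted from the reactant at its lowest located minimum; unless something else is named they are given in enthalpy, in the gas phase, at ωB97M-V/def2-TZVP//B3LYP-D3(BJ)/def2-SVP. For the step as a whole, the calculation arrives at a -17.7 kcal/mol reaction energy in enthalpy between the separate, relaxed molecules of the two sides at ωB97M-V/def2-TZVP//B3LYP-D3(BJ)/def2-SVP in the gas phase.

And how high is the climb itself? With the saddle point and the minima on both sides kept as optimised at B3LYP-D3(BJ)/def2-SVP, the barrier in enthalpy above the reactant at its lowest located minimum in the gas phase comes to 23.3 kcal/mol at B3LYP-D3(BJ)/def2-SVP, 21.9 kcal/mol at B3LYP-D3(BJ)/def2-TZVP, 28.6 kcal/mol at M06-2X/6-311+G(d,p), 26.4 kcal/mol at PBE0-D3(BJ)/def2-SVP and 28.4 kcal/mol at ωB97M-V/def2-TZVP. The blind forecast of 26.0 kcal/mol for the barrier in enthalpy above the reactant at its lowest located minimum at ωB97M-V/def2-TZVP//B3LYP-D3(BJ)/def2-SVP in the gas phase was 2.4 kcal/mol too low.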